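The ylide `[CH2-:8]/[N+:2](C)=[CH:4]\[C:3](C)=O` carries an acetyl group directly on C4, and its partner in the series, `[CH2-:8]/[N+:2](C)=[CH:4]\CC`, carries an ethyl group on that same atom. Nothing else differs between the two. In each ylide, N2 stands between C4 and the bare methylene end C8. The alkyne `[CH:5]#[C:9]c1ccoc1` bears a furan ring on C9, and C5 is its terminal carbon. The acetyl member reacts as drawn in `C/[N+:2]([CH2-:8])=[CH:4]/[C:3](C)=O.c1cc([C:9]#[CH:5])co1>>C[N:2]1[CH2:8][CH:5]=[C:9](c2ccoc2)[C@H:4]1[C:3](C)=O`. Two bonds form, C4-C9 and C8-C5, and the product holds a five-membered ring with N2 in it. The varied group therefore stands on an atom that forms a new bond, and the carbonyl carbon C3 is attached right at that atom.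

The forecaster reasoned that the furan ring would leave the triple bond a poor acceptor. It reasoned that the ylide would have to push electrons into the alkyne. The forecaster argued that the acetyl group would draw electron density out of the dipole and stabilize the ylide. It thought that the terminal carbons would then be less nucleophilic. An ethyl group should be a weak donor and should leave the ylide high in energy. The forecaster expected the ethyl member to have the lower barrier and put a figure on the gap.

Here the level is ωB97M-V/def2-TZVP//B3LYP-D3(BJ)/def2-SVP in the gas phase, energies are told in electronic energy and a barrier is measured from the separated molecules, save where something else is named. On the direction of the effect, the blind forecast that the ethyl member would have the lower barrier holds: the barrier in electronic energy above the separated molecules at ωB97M-V/def2-TZVP//B3LYP-D3(BJ)/def2-SVP in the gas phase for the acetyl member, 5.9 kcal/mol, is higher than that for the ethyl member, 1.6 kcal/mol. The blind forecast of 4.0 kcal/mol for the gap by which the ethyl member would lie below the other, both barriers taken in electronic energy above the separated molecules at ωB97M-V/def2-TZVP//B3LYP-D3(BJ)/def2-SVP in the gas phase, came out 0.3 kcal/mol too small, which counts as a hit. In the calculation, the barrier in electronic energy above the separated molecules at ωB97M-V/def2-TZVP//B3LYP-D3(BJ)/def2-SVP in the gas phase of the ethyl member lies 4.3 kcal/mol below that of the acetyl member. For comparison, the barrier in electronic energy above the separated molecules at B3LYP-D3(BJ)/def2-SVP in the gas phase for the ethyl member, -1.8 kcal/mol, is lower than that for the acetyl member, 0.9 kcal/mol.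

The transition states come next, and the transition state of the acetyl member has the s-cis shape. Charges are IAO charges and bond orders are Wiberg bond orders in the IAO basis, at B3LYP-D3(BJ)/def2-SVP. The bond to ask about at the atom that carries the group is C4-C9, and the terminal alkyne carbon C5 belongs with it. The two members are about the same in the share of its change in bond order that C4-C9 has made and the charge on C5, all at the transition state. The other new bond, C8-C5, closes at the opposite end of the ylide. There, the share of its change in bond order that C8-C5 has made at the transition state of the ethyl member, 21%, is smaller than that at the transition state of the acetyl member, 32%. Within the acetyl member, C8-C5 is further along than C4-C9 at the transition state of the acetyl member.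

What do the charges on the ring atoms show? At the atom that carries the group, the charge on C4 at the transition state of the ethyl member, -0.12 e, is more positive than that at the transition state of the acetyl member, -0.21 e. At the methylene end, the charge on C8 at the transition state of the ethyl member, -0.32 e, is more negative than that at the transition state of the acetyl member, -0.20 e. On the alkyne carbon that bears the furan ring, the charge on C9 at the transition state of the ethyl member, -0.08 e, is more negative than that at the transition state of the acetyl member, -0.04 e. As for the position along the path, the transition state is early in both members. The step ends in the closed ring, and the reaction energy in electronic energy between the separate, relaxed molecules of the two sides at ωB97M-V/def2-TZVP//B3LYP-D3(BJ)/def2-SVP in the gas phase for the ethyl member, -86.8 kcal/mol, is lower than that for the acetyl member, -73.1 kcal/mol.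

Does the progress of C8-C5 at the transition state go along with the barrier here?

In this pair the lower barrier in electronic energy above the separated molecules at ωB97M-V/def2-TZVP//B3LYP-D3(BJ)/def2-SVP in the gas phase goes with the smaller share of its change in bond order that C8-C5 has made at the transition state.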